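We begin at the reactant end of the path, with every bond still as drawn on the left, and we put the whole step on the board: `CCC(=O)[C:8]([CH-:1][N+:2]#[C:4]C)=[C:10](C)[CH3:3]>>CCC(=O)/[C:8](=[CH:1]/[N:2]=[CH:4]/C)[C:10](C)=[CH2:3]`. As drawn, from left to right, this step is a [1,6] shift of hydrogen from a methyl group, cis to the dipole on the far carbon of the vinyl group, to the nitrile carbon of a C-vinyl nitrile ylide, giving a 2-azatriene.

Let us take our time over the left-hand structure. C8 carries a carbonyl group with its ethyl group, a single bond to C1 and a double bond to C10. C1 bears the formal negative charge and is joined to N2, which bears the formal positive charge and a triple bond to C4. C4 carries a methyl group. C10 carries two methyl groups, and one of them is C3, with H3 among its three hydrogens.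

Now the right-hand structure. Both formal charges are gone. The former H3 sits on C4, next to the methyl group there, and N2 has a double bond to C4. So one bond to hydrogen breaks, H3-C3, and one forms, H3-C4. Around them the skeleton rewrites itself: C3-C10 rises to a double bond, C8-C1 rises to a double bond, and C10-C8 drops to a single bond. The chain runs C3, C10, C8, C1, N2, C4, and H3 has to get from one end of it to the other. The carbonyl group on C8 is drawn alike on both sides.

We want heights along this path, so we fix the convention: what follows is electronic energy at B3LYP-D3(BJ)/def2-SVP in the gas phase, with each barrier counted from the minimum at the reactant end of the path, wherever nothing else is named. We also want bonds in numbers, and charges are IAO charges and bond orders are Wiberg bond orders in the IAO basis.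

We keep our eye on H3 and its two partners, C3 and C4. 1% of the way along the stretch of the path in which the bonds change, the electronic energy at B3LYP-D3(BJ)/def2-SVP in the gas phase lies 3.7 kcal/mol above the minimum at the reactant end of the path; H3-C4 measures 2.10 Å (bond order 0.06), H3-C3 measures 1.12 Å (0.88).

Where does the transition state lie? The transition state comes at 58% of the stretch of the path in which the bonds change.

How high does it stand? Computed, this step has a barrier that comes to 8.4 kcal/mol in electronic energy above the minimum at the reactant end of the path at B3LYP-D3(BJ)/def2-SVP in the gas phase. Beside it stands a barrier that comes to 11.9 kcal/mol in electronic energy above the minimum at the reactant end of the path at ωB97M-V/def2-TZVP//B3LYP-D3(BJ)/def2-SVP in the gas phase.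

Is this transition state early or late? Early or late is judged here by the bond orders: on average the two forming and breaking bonds have come 39% of their way at the transition state (early under 40%, late over 60%), which makes it early; the place on the way, in per cent of the stretch, is a second measure.

The path runs in one stage.

We now go on past the transition state and look again at H3, between C4 and C3. 76% of the way along the stretch of the path in which the bonds change, the electronic energy at B3LYP-D3(BJ)/def2-SVP in the gas phase lies 0.8 kcal/mol below the minimum at the reactant end of the path; H3-C4 measures 1.15 Å (bond order 0.76), H3-C3 measures 1.66 Å (0.16).

The point at 76% of that stretch is not the path's end: its energy stands 21.5 kcal/mol above the minimum at the product end of the path. The whole step carries a -22.3 kcal/mol reaction energy in electronic energy between the minima at the two ends of the path at B3LYP-D3(BJ)/def2-SVP in the gas phase.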